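The first reaction is drawn as `[H]/[N:4]=[C:9]1\CC(N)[C:8](O)([OH:6])[CH:7]1N>>NC(C/[C:9]([NH2:4])=[CH:7]\N)[C:8](O)=[O:6]`, and the second reaction as `[H]/N=C1\O[C:11](C)(C)[CH:5]1[C-:1]=[NH2+:14]>>[H]/N=C1\O[C:11](C)(C)[C:1]([NH2:14])=[CH:5]1`. When a five-membered carbocycle bearing an imine and a geminal diol opens to an open-chain amino acid, and a four-membered oxygen ring with a carbon-nitrogen side group widens to a five-membered ring, which of the two has the higher barrier in electronic energy and in free energy, and by how much does the gap between them change from the one kind of energy to the other?

The molecule at the start of the first reaction is a ring of five atoms, all of them carbon. C9 holds an imine: it is double-bonded to N4, and N4 carries one hydrogen. Next to C9 on one side stands C7, which bears one hydrogen and an amino group. On the other side of C9 lies a methylene group, and beyond it a ring carbon with an amino group and one hydrogen. That carbon is joined to C8, and C8 closes the ring through its bond to C7. C8 carries two hydroxyl groups on the one carbon, a geminal diol; one of these groups is O6 with its hydrogen H6. The molecule is neutral and holds five carbons, three nitrogens and two oxygens, ten heavy atoms in all.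

Six bonds change in the drawing. C8-C7 breaks, and the ring opens there. O6-H6 breaks and N4-H6 forms: H6 passes from oxygen to nitrogen. C8-O6 rises to a double bond, C9-C7 rises to a double bond, and C9-N4 drops to a single bond. At the saddle point the reacting atoms form a ring of six atoms; going round it, these are N4, C9, C7, C8, O6 and H6.

What stands at the end is an open chain of five carbons with no ring at all. C8 is now the carbon of a carboxylic acid, with O6 as its carbonyl oxygen and the other oxygen as a hydroxyl group. The carbon beside it keeps its amino group, the methylene group stays in place, and the chain ends in a carbon-carbon double bond between C9 and C7, each of these two carbons bearing an amino group. N4 has become an amino group with two hydrogens, one of them the former H6. The imine, the diol and the ring are gone; a carboxylic acid and an alkene carrying two amino groups have taken their place.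

The molecule at the start of the second reaction holds nine heavy atoms: six carbons, two nitrogens and one oxygen. Its ring has four atoms: the oxygen, C11, C5 and an unlabelled carbon that bears an exocyclic imine with one hydrogen on its nitrogen. C11 carries two methyl groups and is bonded to the ring oxygen. C5 bears one hydrogen and a side carbon, C1. That carbon has two neighbours, C5 and N14; it is drawn with a formal negative charge and a double bond to N14, and N14 has two hydrogens and a formal positive charge. The two charges cancel, and the molecule is neutral overall.

Four bonds change. C11-C5 breaks and C11-C1 forms: C11 moves with its two methyl groups from C5 to the neighbouring C1. C1-N14 drops to a single bond, and C1-C5 rises to a double bond. Three of the named atoms, C11, C1 and C5, form a ring at the saddle point, and C1-N14 lies outside it.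

The product has a ring of five atoms: the oxygen, C11, C1, C5 and the imine carbon. C1 now bears an amino group made from N14, and the ring holds a carbon-carbon double bond between C1 and C5. Both formal charges have gone. The ring oxygen, the exocyclic imine and the two methyl groups pass through unchanged. Every bond to hydrogen in the drawing survives: N14 keeps both of its hydrogens, and C5 keeps its own.

Set side by side, the two reactions share several features. Each starts from one neutral molecule and ends as one neutral molecule. In each a carbon-carbon single bond breaks, a carbon-nitrogen double bond drops to a single bond, and a carbon-carbon bond beside it rises to a double bond. Each has an amino nitrogen at the end where a doubly bonded nitrogen stood at the start. They part in what becomes of the ring and in what forms. The five-membered carbocycle is lost outright, while the four-membered ring grows by one atom. The one new bond of the first reaction ends at a hydrogen; the one new bond of the second joins two carbons. Two bonds break in the first reaction, one in the second. The first molecule has no methyl group and no oxygen in its ring; the second has no hydroxyl group and no carbon-oxygen double bond at either end.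

Read across the two drawings, one or more of the bonds that form or break in the first reaction end at a hydrogen atom, in the second reaction none does; both start from one molecule and end as one; the two are paired because their electronic barriers lie within 5.0 kcal/mol, their heavy atoms within three, they share no molecule and are not of one class. The level is ωB97M-V/def2-TZVP on geometries from B3LYP-D3(BJ)/def2-SVP in the gas phase throughout; each barrier is counted from the minimum at the reactant end of the path. Zero-point and thermal terms come from a frequency calculation at B3LYP-D3(BJ)/def2-SVP, at 298.15 K.

The first reaction's barrier in kcal/mol: electronic energy 43.3; with zero-point energy 40.0; enthalpy 39.6; free energy (harmonic, 1 atm) 40.8; free energy (low modes after Grimme, 1 M) 40.6.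

The barrier of the second reaction, kind by kind, in kcal/mol: 38.5 (electronic energy), 36.8 (with zero-point energy), 36.7 (enthalpy), 37.0 (free energy, harmonic, 1 atm), 37.0 (free energy, low modes after Grimme, 1 M).

A move of the standard state from 1 atm to 1 M changes neither free-energy barrier: one species goes in and one saddle point comes out in each reaction. What is left of the last step once the standard state is set aside, about -0.2 in the first reaction and about -0.1 kcal/mol in the second, is the low modes' treatment after Grimme.

In electronic energy the first reaction's barrier is the higher by 4.8 kcal/mol, in free energy (low modes after Grimme, 1 M) by 3.6 kcal/mol: the gap has shrunk by 1.2 kcal/mol. Step by step, the first reaction's barrier less the second's changes by -1.6 with zero-point energy, by -0.3 on the way to enthalpy, by +0.9 on the way to free energy and by -0.2 kcal/mol in the last step: together -1.2 kcal/mol, from +4.8 kcal/mol in electronic energy to +3.6 kcal/mol in free energy (low modes after Grimme, 1 M); a plus raises the first reaction's barrier against the second's. Of the four steps zero-point energy moves the gap most; in 74 of every 100 pairs of this kind (a hydrogen at the changing bonds in one reaction alone; both from one molecule to one) drawn as this one is, computed alike, in which one step leads at all, the same step leads; what zero-point energy gives, the step to free energy takes back in part. Adding zero-point energy moves the first reaction's barrier by -3.3 and the second reaction's by -1.7 kcal/mol: the first reaction's step is the lower by 1.6 kcal/mol.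

The bond O6-H6, which breaks, sits in one of the two hydroxyl groups on C8, at the ring carbon that also holds the bond C8-C7. In the optimised structures, above 2,500 cm-1 the first reaction has eleven modes in the reactant and ten at the saddle point, the second ten and ten; in both the first count equals the number of bonds to hydrogen atoms; in the first reaction one bond to hydrogen breaks, O6-H6, and one such mode is missing at the saddle point; in the second reaction none breaks and none is missing. With the bonds to hydrogen split off from everything else, the modes above 2,500 cm-1 move the first reaction's barrier by -5.0 and the second's by +0.1 kcal/mol: the first reaction's part is the lower by 5.1 kcal/mol; all other modes together move the first's by +1.7 and the second's by -1.8 kcal/mol. Between the two reactions drawn at the start, the zero-point step is the lower where a hydrogen is among the atoms whose bonds form or break, as in 79 of 100 pairs of this kind; here every pair of the kind is counted, whichever step leads, and only the two zero-point steps are compared. The modes above 2,500 cm-1 are the stretches of the bonds to hydrogen; in the first reaction the hydrogen whose bond breaks has no such stretch at the saddle point, and that stretch's zero-point energy comes off the barrier; the modes above 2,500 cm-1 put 5.1 kcal/mol between the two zero-point steps, and all other modes together take back 3.5 kcal/mol of it.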